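I read the two drawings before anything else. One reactant is `[O:7]=[CH2:5]`: a carbonyl carbon, C5, that carries two hydrogens and is double-bonded to O7. The other is `C=[CH:1][N:3]=O`: C1 is one carbon of a vinyl group and holds the nitroso nitrogen, N3, which is double-bonded to its own oxygen. The terminal methylene of the vinyl group sits next to C1 and carries no label. It is drawn the same on both sides.

Now the product, `C=[CH:1][CH2:5][O:7][N:3]=O`. C1 is bonded to C5. C5 is bonded to O7. O7 is bonded to N3. I list the changes. C5-C1 forms. O7-N3 forms. C1-N3 breaks. C5-O7 drops to a single bond. The carbonyl unit stands between C1 and N3 in the product. One molecule comes from two.

The four atoms C1, C5, O7 and N3 form a ring of four at the saddle point. I note that and go on.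

What do I want to know about that ring? How long are the three bonds that form or break? How far has each come? Has the old bond given up as large a share as the new ones have taken?

Lengths come before anything else. The calculation puts C5-C1 at 1.92 Å and O7-N3 at 1.98 Å and C1-N3 at 1.92 Å at the transition state.

For shares I need a definition: the bond orders are of Wiberg's kind, in the IAO basis and the charges are IAO charges, at B3LYP-D3(BJ)/def2-SVP on the data set's geometries. The calculation finds that C1-N3 has made 56% of its change in bond order at the transition state. For the new bonds it finds that C5-C1 has made 50% of its change in bond order, and O7-N3 has made 33% of its change in bond order. On the breaking bond against the new bond to nitrogen: C1-N3 is further along than O7-N3 at the transition state. What about the carbonyl bond in the ring? The calculation shows C5-O7 with a bond order of 1.37 at the transition state.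

Where does the saddle point stand between the two sides? By the calculation, the three forming and breaking bonds have made 46% of their change in bond order on average, and this is a central transition state.

Where does the charge sit on the carbonyl unit in that ring? The calculation gives a charge of -0.44 e on O7 at the transition state and a charge of 0.06 e on C5.

Now I am ready for energies. A word on convention: energies are given in electronic energy at B3LYP-D3/TZVP in the gas phase, unless something else is named, and a barrier is counted from the separate reactants, each as the data set optimised it on its own. The energies are the RGD1 data set's own, at B3LYP-D3/TZVP; the set assigned the saddle point to this reaction with a trained classifier and reports no path followed from it at a DFT level; bond orders and charges are ours, at B3LYP-D3(BJ)/def2-SVP on the data set's geometries.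

How high is the climb? The calculation gives a barrier of 41.9 kcal/mol in electronic energy at B3LYP-D3/TZVP in the gas phase (above the separate reactants, each as the data set optimised it on its own).

How do the two sides compare? The calculation gives a reaction energy of -10.3 kcal/mol in electronic energy at B3LYP-D3/TZVP in the gas phase (between the molecules of the two sides, each as the data set optimised it on its own).

And the way back? There the calculation gives a reverse barrier of 52.2 kcal/mol in electronic energy at B3LYP-D3/TZVP in the gas phase (above the product as the data set optimised it on its own).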